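How close can a forecast come to this step if it starts from the structures alone?

Let us begin with what the forecaster could see, and what it could not. The forecaster could see the structures and the bonds that change; it could see no number from the calculation. The step in front of it was this: `CO[C:6](=O)[CH-:2][N+:3](C)(C)[CH2:4][C:7](Cl)=[CH2:1]>>CO[C:6](=O)[C@H:2]([CH2:1][C:7](Cl)=[CH2:4])[N:3](C)C`.

Read the left side along its labels. C2 carries the formal negative charge and stands between the ester carbon C6 and N3. N3 carries the formal positive charge and two methyl groups. From N3 the chain runs through C4 to C7, which bears the chlorine and is drawn double to C1. On the right side, C1-C2 is a new bond and C4-N3 is lost. C1-C7 drops to a single bond, and C7-C4 rises to a double bond.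

The step drawn here, read from left to right, is a [2,3]-sigmatropic rearrangement of an allylic sulfonium or ammonium ylide.

Now follow the forecaster's reasoning about the barrier. The forecaster reasoned that turning a charge-separated ylide into a neutral amino ester would release a lot of energy and that this would help keep the barrier down. It reasoned that the ester group on C2 should spread the negative charge and make the ylide less reactive. That should keep the barrier from vanishing altogether. The forecaster judged that breaking the bond to nitrogen would be easy. It expected the chlorine on C7 to make C1 a somewhat better partner for the carbanion. The forecaster guessed a single figure for the barrier from these opposing influences.

Then it turned to the geometry. For the saddle point the forecaster expected the forming C1-C2 bond to be still long. It expected the breaking C4-N3 bond to be stretched as well. The forecaster reasoned that bond breaking would be somewhat more advanced than bond forming and that neither would be near complete. It thought the release of energy would pull the transition state only slightly toward the reactant side. The forecaster concluded that the transition state would be central.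

With that reasoning laid out, we can go through the calculation one item at a time. For the energies, unless something else is named, barriers are counted from the minimum at the reactant end of the path and given in electronic energy, in the gas phase, at ωB97M-V/def2-TZVP//B3LYP-D3(BJ)/def2-SVP. The calculation gives a barrier that comes to 9.8 kcal/mol above the minimum at the reactant end of the path, in electronic energy at ωB97M-V/def2-TZVP//B3LYP-D3(BJ)/def2-SVP in the gas phase. The blind forecast of 16.0 kcal/mol for the barrier in electronic energy above the minimum at the reactant end of the path at ωB97M-V/def2-TZVP//B3LYP-D3(BJ)/def2-SVP in the gas phase lies 6.2 kcal/mol over the calculated value. Across the whole step it reports a reaction energy that comes to -40.3 kcal/mol between the minima at the two ends of the path, in electronic energy at ωB97M-V/def2-TZVP//B3LYP-D3(BJ)/def2-SVP in the gas phase.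

Next, look at the two bonds that were drawn as changing, beginning with the one that breaks. The path starts from C4-N3 at 1.55 Å at the reactant end of the path. The optimised saddle point has C4-N3 at 1.86 Å at the transition state. The forecast of 2.10 Å for C4-N3 is 0.24 Å longer than the calculated value.

The forming bond comes next, and the same structure has C1-C2 at 2.96 Å. The forecast of 2.30 Å for C1-C2 is 0.66 Å shorter than the calculated value. The path ends with C1-C2 at 1.56 Å at the product end of the path.

Lengths are one measure, and the electrons give another. For these, charges are IAO charges and bond orders are Wiberg bond orders in the IAO basis, at B3LYP-D3(BJ)/def2-SVP. The carbanion carbon shows -0.43 e on C2 at the reactant end of the path and -0.32 e on C2 at the transition state. The methylene carbon of the alkene shows -0.26 e on C1 at the reactant end of the path and -0.28 e on C1 at the transition state.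

Now take the bond orders along the chain, where the saddle point has a C1-C7 bond order of 1.74 and a C7-C4 bond order of 1.18. Beside the ester group stands a C2-C6 bond order of 1.22. For the two bonds of the drawing, the same structure has a C1-C2 bond order of 0.10 and a C4-N3 bond order of 0.57. C1-C2 has made 9% of its change in bond order. C4-N3 has made 35% of its change in bond order. On average the two forming and breaking bonds stand at 22% of their change in bond order. The blind forecast that the transition state would be central does not hold: the saddle point is early.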